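Look at the two molecules on the board and ask what sits on the atoms that will react. The diene is `C/[CH:9]=[CH:6]/[CH:4]=[CH2:5]`: C9 carries the methyl group, C5 is a bare methylene end, and C6 and C4 join them. Its partner is `Fc1cccc([CH:8]=[O:7])c1`: C8 is the aldehyde carbon, doubly bonded to O7, and it also carries the fluorophenyl ring.

How can these two join? There are two ways to pair the ends. On the meta paths two bonds form, C5-C8 and C9-O7, as drawn in `C/[CH:9]=[CH:6]/[CH:4]=[CH2:5].Fc1cccc([CH:8]=[O:7])c1>>C[C@H:9]1[CH:6]=[CH:4][CH2:5][C@H:8](c2cccc(F)c2)[O:7]1`. Swap the partners and you have the ortho paths: C9-C8 and C5-O7 form, as drawn in `C/[CH:9]=[CH:6]/[CH:4]=[CH2:5].Fc1cccc([CH:8]=[O:7])c1>>C[C@H:9]1[CH:6]=[CH:4][CH2:5][O:7][C@H:8]1c1cccc(F)c1`. Each pairing closes a ring of six atoms. In both pairings C4-C6 rises to a double bond, while C5-C4, C6-C9 and C8-O7 each drop to a single bond.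

Each pairing also comes in two forms, named endo and exo, and that gives you four paths. The meta products are `C[C@H]1C=CC[C@H](c2cccc(F)c2)O1` from exo and `C[C@@H]1C=CC[C@H](c2cccc(F)c2)O1` from endo. The ortho products are `C[C@H]1C=CCO[C@H]1c1cccc(F)c1` from endo and `C[C@H]1C=CCO[C@@H]1c1cccc(F)c1` from exo.

What would you expect from the structures alone? The forecaster reasoned that the methyl group would enrich the far terminus C5 and that C8 would be the electron-poor end of the carbonyl. It reasoned that the diene should use C5 for its strongest new bond, and that this would make the meta pairing the better one. The forecaster argued that the ortho pairing would join the two substituted carbons C9 and C8, and that both ortho paths should lie higher. Within each pairing the forecaster expected that the endo path would lie below the exo path. It thought that the fluorophenyl ring would gain contact with the diene on the endo paths and lose it on the exo paths. The forecaster judged that the barriers would rise from endo meta through exo meta and endo ortho to exo ortho.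

Here the level is ωB97M-V/def2-TZVP//B3LYP-D3(BJ)/def2-SVP in the gas phase, energies are told in electronic energy and a barrier is measured from the separated molecules, save where something else is named. The blind forecast that the barriers would rise in the order the endo meta path, the exo meta path, the endo ortho path and the exo ortho path holds: in rising order of the barrier in electronic energy above the separated molecules at ωB97M-V/def2-TZVP//B3LYP-D3(BJ)/def2-SVP in the gas phase: the endo meta path, 21.9 kcal/mol; the exo meta path, 23.6 kcal/mol; the endo ortho path, 25.3 kcal/mol; the exo ortho path, 27.6 kcal/mol.

Now you can follow each path to its transition state. One definition comes in here: by bond order is meant the Wiberg bond order in the IAO basis, by charge the IAO charge, at B3LYP-D3(BJ)/def2-SVP. On all four paths the reacting atoms form a ring of six atoms. How far along is each path at that point? The transition state is central in all four paths.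

Now the individual distances. Start with the exo meta path, which shows C5-C8 at 2.08 Å and C9-O7 at 1.99 Å at the transition state of the exo meta path. The endo ortho path has C9-C8 at 2.12 Å and C5-O7 at 1.91 Å at the transition state of the endo ortho path. There, C5-O7 and C9-C8 are about equally far along at the transition state of the endo ortho path. Then comes the endo meta path, with C5-C8 at 2.05 Å and C9-O7 at 1.99 Å at the transition state of the endo meta path. The exo ortho path has C9-C8 at 2.17 Å and C5-O7 at 1.89 Å at the transition state of the exo ortho path. On that path, C5-O7 and C9-C8 are about equally far along at the transition state of the exo ortho path.

Now set the two meta paths side by side. They make the same bonds and differ by name, endo against exo. In the calculation, the barrier in electronic energy above the separated molecules at ωB97M-V/def2-TZVP//B3LYP-D3(BJ)/def2-SVP in the gas phase of the endo meta path lies 1.7 kcal/mol below that of the exo meta path, and the endo meta path is favoured over the exo meta path, of the paths computed.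

How far does this gap hang on the method? Compare two further numbers. The exo meta path has a barrier of 18.9 kcal/mol in electronic energy above the separated molecules at B3LYP-D3(BJ)/def2-SVP in the gas phase on the exo meta path. Beside it stands a barrier of 17.5 kcal/mol in electronic energy above the separated molecules at B3LYP-D3(BJ)/def2-SVP in the gas phase on the endo meta path.

Go back to the transition states and look at the oxygen of the former carbonyl. The two meta paths show -0.45 e on O7 at the transition state of the exo meta path and -0.46 e on O7 at the transition state of the endo meta path. The two ortho paths show -0.43 e on O7 at the transition state of the endo ortho path and -0.42 e on O7 at the transition state of the exo ortho path.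

Does the charge on O7 go along with the barrier here?

Among the four paths, in every pair that differs in both, the lower barrier in electronic energy above the separated molecules at ωB97M-V/def2-TZVP//B3LYP-D3(BJ)/def2-SVP in the gas phase goes with the more negative charge on O7 at the transition state; in three further pairs the barrier differs though that charge does not.

Now turn to the reaction energies of the four products. The exo meta path has a reaction energy of -25.0 kcal/mol in electronic energy between the separate, relaxed molecules of the two sides at ωB97M-V/def2-TZVP//B3LYP-D3(BJ)/def2-SVP in the gas phase on the exo meta path. The endo ortho path comes to a reaction energy of -23.5 kcal/mol in electronic energy between the separate, relaxed molecules of the two sides at ωB97M-V/def2-TZVP//B3LYP-D3(BJ)/def2-SVP in the gas phase on the endo ortho path. The endo meta path has a reaction energy of -26.0 kcal/mol in electronic energy between the separate, relaxed molecules of the two sides at ωB97M-V/def2-TZVP//B3LYP-D3(BJ)/def2-SVP in the gas phase on the endo meta path. The exo ortho path comes to a reaction energy of -23.5 kcal/mol in electronic energy between the separate, relaxed molecules of the two sides at ωB97M-V/def2-TZVP//B3LYP-D3(BJ)/def2-SVP in the gas phase on the exo ortho path.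

Does the reaction energy go along with the barrier here?

Among the four paths, in every pair that differs in both, the lower barrier in electronic energy above the separated molecules at ωB97M-V/def2-TZVP//B3LYP-D3(BJ)/def2-SVP in the gas phase goes with the lower reaction energy between the separate, relaxed molecules of the two sides; in two further pairs the barrier differs though the reaction energy does not.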